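Notes to self on the nitrile oxide plus vinyl sulfide step, `Clc1ccccc1[C:7]#[N+:5][O-:1].CS[CH:3]=[CH2:2]>>CS[C@H:3]1[O:1][N:5]=[C:7](c2ccccc2Cl)[CH2:2]1`.

Start from the drawn structures. In `Clc1ccccc1[C:7]#[N+:5][O-:1]` the carbon C7 carries the chlorophenyl ring, with the chlorine on the ring position next to the point of attachment. C7 is triply bonded to N5, which has the formal positive charge, and O1 at the end has the formal negative charge. In `CS[CH:3]=[CH2:2]` the alkene carbon C3 bears the methylthio group, while C2 is the unsubstituted methylene end.

Reading across to `CS[C@H:3]1[O:1][N:5]=[C:7](c2ccccc2Cl)[CH2:2]1`: C7-C2 forms and O1-C3 forms. The drawn triple bond C7-N5 is a double bond in the product, and C2-C3 drops to a single bond. The oxygen thus ends up on the carbon that holds the sulfur, and the methylene end is joined to the aryl-bearing carbon. The product ring as drawn has five members and C3 is a stereocentre in it. At the saddle point the reacting atoms form a ring of five atoms.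

The saddle point and the minima on both sides were optimised at B3LYP-D3(BJ)/def2-SVP; each other level named below is a single point on those geometries. Convention for what comes next: unless something else is named, an energy here is an electronic energy at B3LYP-D3(BJ)/def2-SVP in the gas phase, and a barrier is counted from the separated molecules.

Questions to keep open. How high is the barrier at the geometry's own level? What do the two other levels give for the same step? Which way, and by how much, does each of them differ from the geometry's own level?

Barriers: the barrier in electronic energy above the separated molecules in the gas phase, always with the saddle point and the minima on both sides as optimised at B3LYP-D3(BJ)/def2-SVP, comes to 6.4 kcal/mol at B3LYP-D3(BJ)/def2-SVP, 12.3 kcal/mol at B3LYP/6-31G(d) and 9.0 kcal/mol at PBE0-D3(BJ)/def2-TZVP.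

Reaction energies get their own paragraph. For the geometry's own level I have a -43.7 kcal/mol reaction energy in electronic energy between the separate, relaxed molecules of the two sides at B3LYP-D3(BJ)/def2-SVP in the gas phase. The second entry is a -40.3 kcal/mol reaction energy in electronic energy between the separate, relaxed molecules of the two sides at B3LYP/6-31G(d)//B3LYP-D3(BJ)/def2-SVP in the gas phase. The third is a -46.6 kcal/mol reaction energy in electronic energy between the separate, relaxed molecules of the two sides at PBE0-D3(BJ)/def2-TZVP//B3LYP-D3(BJ)/def2-SVP in the gas phase.

Now the shifts, same order of levels. Set against B3LYP-D3(BJ)/def2-SVP, B3LYP/6-31G(d)//B3LYP-D3(BJ)/def2-SVP raises the barrier, counted from the separated molecules, by 5.9 kcal/mol, both in electronic energy in the gas phase. Set against B3LYP-D3(BJ)/def2-SVP, PBE0-D3(BJ)/def2-TZVP//B3LYP-D3(BJ)/def2-SVP raises the barrier, counted from the separated molecules, by 2.6 kcal/mol, both in electronic energy in the gas phase.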